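I start with the bonds that form and break. `Nc1nc(N2CCCCC2)[c:1]([Br:2])nc1C(=O)[NH:4]c1ccccn1.[Cu:5]<-1([N:3]2CCCC2=[O:6])<-[n]2ccc(cc2-c2cc(cc[n]21)C(C)(C)C)C(C)(C)C>>[Cu:5]<-1(<-[n]2c(-c3cc(cc[n]13)C(C)(C)C)cc(cc2)C(C)(C)C)([c:1]1c(nc(c(C(=O)[NH:4]c2ccccn2)n1)N)N1CCCCC1)([Br:2])[N:3]1C(=[O:6])CCC1`. As drawn, Cu5-C1 and Cu5-Br2 form while C1-Br2 breaks. A neural network potential named OrbMol v2 yielded both geometries and energies. I name the kind of step from those changes. The change drawn is an oxidative addition of an aryl halide to a neutral copper complex.

Now I read the metal. The ligands of Cu5 at the start include di-tert-butylbipyridine and a deprotonated pyrrolidinone. I see N3 in a saturated ring, and the carbon beside it carries O6. The chelate sits on Cu5 through its ring nitrogens. Then I read the partner. C1 is an aromatic carbon, and it carries Br2. Its ring also carries an amino group, a saturated nitrogen ring and an amide. That amide nitrogen bears H4 and a further aromatic ring. In the end drawing, C1 and Br2 both sit on Cu5, beside N3 and the chelate.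

The drawing leaves things open, and I ask them plainly. Is the aryl halide already held by Cu5 when the step begins? How does C1-Br2 stretch on the way up? How do Cu5, C1 and Br2 sit together at the top? Does H4 find O6 along the way? Does the chelate keep its full hold on Cu5? And what does all this cost in energy?

I take the three points in turn. The two drawn molecules form a single complex at the start. At the start the aryl halide lies beside the complex and is not bound to Cu5, so the barrier holds its whole approach. I go to the atoms that move. At the outset C1-Br2 is 1.91 Å, at the top 2.26 Å, at the finish 2.90 Å. Cu5-C1 is 2.09 Å at the top and 1.91 Å at the finish. Cu5-Br2 goes from 2.37 Å at the top to 2.32 Å at the finish. I stay at the metal. The angle C1-Cu5-Br2 passes from 61° at the top to 86° at the finish. The angle N3-Cu5-C1 passes from 100° at the top to 88° at the finish. Cu5-N3 is 1.98 Å at the top and 1.93 Å at the finish. I turn to the amide and the ring carbonyl. At the top the contact H4···O6 is 1.9 Å; it is 3.9 Å at the outset and 2.0 Å at the finish. One ligand remains to check. Cu5 holds one nitrogen of the chelating ligand only loosely at the end.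

The shapes are in hand, and I go on to the energies. OrbMol v2 approximates ωB97M-V/def2-TZVPD; a small network taught at that level on similar steps corrected its electronic energies. Zero-point energy is left out of the electronic energies. All three points were treated as singlets. Gas-phase electronic energy is meant, measured from the starting minimum. I write down a 26.5 kcal/mol barrier. One arrangement and conformer of the partners was followed, and a lower one may exist. The step ends 18.9 kcal/mol above its start. That leaves 7.6 kcal/mol for the reverse step.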